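In `c1(N2CCC(=CC2)C(N(c2cnc(c[c:3]2)C(F)(F)F)C[CH:1]=[CH2:5])=O)c(C(F)(F)F)cccn1>>n1cc2N(C[C@@H:1]([c:3]2cc1C(F)(F)F)[CH2:5])C(=O)C1=CCN(CC1)c1c(cccn1)C(F)(F)F`, the bonds to account for are C1-C3, which forms, and C5-C1, which turns into a single bond. Nothing is drawn as breaking. The drawing shows a closure of a five-membered ring by an aryl radical at an allyl group. What sits around the reacting atoms? C3 is a carbon of a pyridine ring and carries the unpaired electron as drawn. It is bonded to the ring carbon that bears the amide nitrogen and to a ring carbon with one hydrogen, and the trifluoromethyl group stands on the next ring atom beyond that one. C1 is the inner carbon of the allyl group and C5 its methylene end. The allyl group hangs on the same amide nitrogen that holds the pyridine ring. In the product, C5 carries the unpaired electron as drawn.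

What has to be known about the saddle point? How far apart are C1 and C3 there, and how long is the allyl double bond? The calculation yields C1-C3 measuring 2.31 Å at the saddle point, beside C5-C1 at 1.35 Å in the transition structure. A length in one picture needs its neighbours. The allyl double bond appears as C5-C1 measuring 1.33 Å at the reactant end of the path. The closed ring has C1-C3 at 1.52 Å at the end of the path, next to C5-C1 measuring 1.48 Å at the product end.

How high is the climb, and where does the step finish? Barriers count from the minimum at the start of the path, as gas-phase free energy (298 K, 1 atm, Grimme's treatment of low modes). Both geometries and energies were computed with OrbMol v2, which is a neural network potential. The step has a barrier of 2.1 kcal/mol. It also has a reaction energy of -34.1 kcal/mol between the two end minima. The barrier rests on one starting conformer. The potential aims to copy ωB97M-V in def2-TZVPD.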